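`C[C:1](=[O:9])[C:10](c1ccncc1)=[C:7]=[O:6].C[CH:2]=[O:3]>>C[C:1]1=[C:10](c2ccncc2)[C:7](=[O:6])[O:3][C@H:2](C)[O:9]1`

`C[C:1](=[O:9])[C:10](c1ccco1)=[C:7]=[O:6].C[CH:2]=[O:3]>>C[C:1]1=[C:10](c2ccco2)[C:7](=[O:6])[O:3][C@H:2](C)[O:9]1`

One class holds both reactions shown: taken from left to right as drawn, either one is a [4+2] cycloaddition of an alpha-oxoketene with a carbonyl compound to a 1,3-dioxin-4-one.

The left-hand side of both the 4-pyridyl member and the 2-furyl member holds two molecules. One is acetaldehyde, with its carbonyl group made up of C2 and O3. The other is an alpha-oxoketene, in which C10 is bonded to the acetyl carbon C1, which bears the carbonyl oxygen O9, and doubly bonded to the ketene carbon C7, which bears O6. The right-hand side of each member holds one molecule, with a six-membered ring. That ring runs through C1, C10, C7, O3, C2 and O9.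

Two bonds form, O9-C2 and C7-O3, and they join the two molecules of the left-hand side into one. As drawn, no pair of atoms loses its bond outright. O9-C1 drops to a single bond, C10-C7 drops to a single bond, and C2-O3 drops to a single bond, while C1-C10 rises to a double bond.

The one group that is changed is the group on C10. The 4-pyridyl member carries a pyridine ring, bound through the carbon para to its nitrogen; the 2-furyl member carries a furan ring, bound through a carbon next to its oxygen. On both sides of each reaction this group stands directly on C10, an atom whose bonds change. It is next to C7, one end of the new C7-O3 bond, and the new O9-C2 bond lies further off.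

The same structures, those optimised at B3LYP-D3(BJ)/def2-SVP, are used at both levels; which member has the lower, that is the more negative, reaction energy is said only for differences above 1.0 kcal/mol; the four reaction energies are electronic energies, computed for the gas phase; either member's reaction energy is a difference between the separate, relaxed molecules of the two sides: right-hand side less left-hand side.

For the reaction energy at B3LYP-D3(BJ)/def2-SVP the calculation returns -35.5 kcal/mol for the 4-pyridyl member and -36.6 kcal/mol for the 2-furyl member; the difference comes to 1.1 kcal/mol, and the lower value belongs to the 2-furyl member.

The 4-pyridyl member has a reaction energy of -34.9 kcal/mol at ωB97M-V/def2-TZVP, the 2-furyl member one of -34.8 kcal/mol, 0.1 kcal/mol from each other: no lower member is named.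

The 2-furyl member's reaction energy less the 4-pyridyl member's equals the energy of an exchange on paper, in which the 2-furyl member's reaction runs forwards and the 4-pyridyl member's backwards.

As the level changes, the 4-pyridyl member's reaction energy shifts by +0.6 kcal/mol, the 2-furyl member's by +1.8 kcal/mol; that takes the difference from -1.1 kcal/mol to +0.1 kcal/mol: a change of 1.2 kcal/mol.

For 824 pairs from 468 reactions of the class, the median sizes are 1.3 kcal/mol for the shift of a reaction energy and 0.6 kcal/mol for the change of a difference; in eight pairs out of ten the change stays at 1.4 kcal/mol or less; 551 pairs can be ranked at B3LYP-D3(BJ)/def2-SVP, and at ωB97M-V/def2-TZVP the ranking is unchanged in 472, reversed in 1 and lost, as too close, in 78; this pair is part of that count.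

For one more pair from the class, estimate the difference at ωB97M-V/def2-TZVP by the one at B3LYP-D3(BJ)/def2-SVP; eight times out of ten the two lie within 1.4 kcal/mol; the ranking is kept in 472 of 551 ranked pairs; for a single reaction energy the median shift is 1.3 kcal/mol, two times the difference's 0.6 kcal/mol or more; the counts compare one setting with the other and give no verdict on either level.

For this pair the rule is off by 1.2 kcal/mol, a miss within the 1.4 kcal/mol that covers eight pairs in ten; and a ranking is possible at B3LYP-D3(BJ)/def2-SVP (the 2-furyl member lower) but not at ωB97M-V/def2-TZVP.

How often such an estimate holds was counted on some computed cases of the class; for further cases it may hold less often.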